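`c12c(cc(S(=O)(=O)c3cccc(F)c3)cc1)CCC[C@H]2[CH2:3][N:4]([CH3:2])[C:6]([CH3:1])=[O:5]`

We start at the board with the groups on the moving bond: C6 carries carbonyl oxygen O5 and methyl C1, and N4 carries methyl C2 and methylene C3. The whole drawing reads `c12c(cc(S(=O)(=O)c3cccc(F)c3)cc1)CCC[C@H]2[CH2:3][N:4]([CH3:2])[C:6]([CH3:1])=[O:5]`. Beyond C3 we find a ring carbon of a saturated ring fused to a benzene ring, and that benzene ring carries a sulfonyl group bearing a fluorophenyl ring. The motion is a turn about the bond from carbon to nitrogen in a tertiary amide. In the first minimum C3 stands on the side of O5, and in the second minimum C2 does. Both energies and geometries were computed with OrbMol v2, a neural network potential.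

The forecaster reasoned that the nitrogen lone pair fed into the carbonyl, which gave C6-N4 partial double-bond character that rotation had to break. At the saddle, the forecaster pictured N4 pyramidalised, its lone pair roughly perpendicular to the carbonyl pi system, and the bond stretched almost to a plain single bond. The molecule looked like an ordinary acetamide with alkyl groups on nitrogen, and the gas phase offered nothing to stabilise the polar planar form, which kept the barrier down. The forecaster judged the start comfortable, with C3 beside O5 and methyl C2 facing C1, and took the end form, with C3 beside C1, to lie about level or a little above. Branching at the ring carbon beyond C3 seemed to add only mild crowding, which the twisted saddle relieved a little. The sulfone and fluorophenyl groups looked too remote to touch the conjugation, and a weak contact between the aryl ring and the carbonyl did not change the picture. The forecaster then committed to a barrier through the lower of the twisted saddles.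

Values are gas-phase electronic energy, counted from the starting form. The turn about C6-N4 crosses a saddle point 20.1 kcal/mol above the start. The path started from a single initial conformer. For the barrier the guess was 17.0 kcal/mol, 3.1 kcal/mol too low. The end minus the start is 0.9 kcal/mol, too little to call one the lower. Now we read the axis. In the first minimum C6-N4 is 1.37 Å, at the transition state 1.44 Å, in the second minimum 1.37 Å. For the axis at the saddle point the guess stood at 1.45 Å, 0.01 Å too long. We follow the torsions next. At the saddle point the torsion angle O5-C6-N4-C2 comes to 70°; it is about 175° in the first minimum and about 0° in the second minimum. At the saddle point the torsion angle O5-C6-N4-C3 comes to -69°; it is about 5° in the first minimum and about -175° in the second minimum. At the saddle point C3 and C2 straddle the carbonyl plane and lean toward O5. The total of the bond angles around N4 reads about 345° at the saddle, against 359° in the first minimum and 360° in the second minimum. Only one of the two ways over the top was followed. C6-O5 goes from 1.22 Å in the first minimum to 1.20 Å at the saddle and to 1.22 Å in the second minimum. C6-C1 goes from 1.51 Å through 1.50 Å in the transition structure to 1.51 Å. The potential aims to copy ωB97M-V/def2-TZVPD.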